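In the step `[NH:5]=[CH2:7].CC[C:9](O)([OH:6])[CH2:1]N>>CC[C:9](O)=[O:6].N[CH2:1][CH2:7][NH2:5]`, the geminal diol `CC[C:9](O)([OH:6])[CH2:1]N` carries four groups on C9: an ethyl group, a hydroxyl group that takes no part in the bond changes, the hydroxyl group of O6 with its hydrogen H6, and the methylene carbon C1, which bears a primary amino group and two hydrogens. The steps of its class are taken from two public data sets and computed anew: those in which the same pattern of bonds between the same elements forms, breaks and changes in order. The other reactant, `[CH2:7]=[NH:5]`, is methanimine. Its carbon C7 is a methylene end with two hydrogens, doubly bonded to N5, and N5 bears one hydrogen. C1 and C9 are saturated carbons as drawn, and the amino group on C1 stays attached to it throughout the step. Two bonds form, C7-C1 and N5-H6, and two bonds break, C1-C9 and H6-O6. The diol is cut at C1-C9, and C1 is joined to the imine carbon through the new bond C7-C1. H6 leaves O6, and N5 takes it up in the new bond N5-H6. C9-O6 rises to a double bond, and C7-N5 drops to a single bond. At the saddle point the reacting atoms C1, C7, N5, H6, O6 and C9 form a ring of six atoms. Two molecules leave the step: propanoic acid `CC[C:9](=[O:6])O`, in which C9 bears the carbonyl oxygen O6, and the diamine `N[CH2:1][CH2:7][NH2:5]`, in which the new bond C7-C1 links two methylene carbons, each carrying an amino group, with N5 now bearing two hydrogens. Gas phase, electronic energies, barriers from the separated molecules; the geometries come from B3LYP-D3(BJ)/def2-SVP. The barrier of this step: 58.3 kcal/mol at M06-2X/def2-TZVP; 58.7 kcal/mol at ωB97M-V/def2-TZVP; the move, +0.4 kcal/mol. The 130 steps of its class computed alike show +0.6 kcal/mol in the median for that change, eight of ten between -0.6 kcal/mol and +1.4 kcal/mol: this step lies inside that span. In eight of ten or more of these steps the class's median, added to the barrier at M06-2X/def2-TZVP, gave the barrier at ωB97M-V/def2-TZVP to within 1.2 kcal/mol: on a next step of the class computed alike allow for that much. For this step too the sum came within the allowance: 58.9 kcal/mol, 0.2 kcal/mol from its barrier at ωB97M-V/def2-TZVP; without the median added the miss is 0.4 kcal/mol; this step is one of the 130 steps counted.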